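The forecaster thought at once of the diazo carbon and its two carbonyl groups. The step as drawn is `COC(=O)[C:2](C(C)=O)=[N+:7]=[N-:6].COC(=O)C[C:3]#[CH:9]>>COC(=O)C[C:3]1=[CH:9][N:6]=[N:7][C@@:2]1(C(C)=O)C(=O)OC`. The step drawn here, read from left to right, is a 1,3-dipolar cycloaddition of a diazo compound to an alkyne. In this discussion, partner A is `COC(=O)[C:2](=[N+:7]=[N-:6])C(C)=O`, which bears C2, N6 and N7, and partner B is `[CH:9]#[C:3]CC(=O)OC`, which bears C3 and C9.

The structures alone settle a good deal. Two bonds form, C2-C3 and N6-C9, and they close a five-membered ring of C2, C3, C9, N6 and N7. C2 carries an ester group and an acetyl group on both sides of the arrow. In the product it is a ring carbon bonded to C3, to N7 and to those two groups. C2-N7 drops to a single bond. C3-C9 is a triple bond in partner B and a double bond in the product. C3 keeps its side chain, a methylene group bearing an ester, and C9 keeps its hydrogen.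

The forecaster reasoned that the ester and the acetyl group would delocalize the carbanion-like character of C2. It expected a rather electron-poor dipole that would be a sluggish nucleophile at carbon. The forecaster judged partner B to be a simple terminal alkyne, essentially unactivated. The forecaster concluded that neither partner would be strongly matched, and that the barrier should be of the order found when stabilized diazo compounds add to plain alkynes. Both forming bonds were expected to remain long at the transition state. The forecaster reasoned that a concerted step of only moderate exothermicity should pass through a central transition state.

What does the saddle point look like? The calculation locates a transition state with a single imaginary frequency of 470i cm-1, and the path runs in one stage. The reacting atoms form a ring of five there. Taking the carbon-carbon bond, the optimised structure has C2-C3 measuring 2.30 Å at the transition state; the forecast of 2.45 Å for C2-C3 was 0.15 Å too long, which counts as a hit. At the nitrogen-carbon bond the same structure has N6-C9 measuring 2.08 Å, and the forecast of 2.15 Å for N6-C9 was 0.07 Å too long, which counts as a hit. Set beside these stand C2-C3 measuring 1.50 Å at the product end of the path and N6-C9 measuring 1.42 Å.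

How far have the bonds come at that point? By bond order is meant the Wiberg bond order in the IAO basis, by charge the IAO charge, at B3LYP-D3(BJ)/def2-SVP. The two new bonds show a C2-C3 bond order of 0.27 at the transition state and an N6-C9 bond order of 0.38. Among the bonds already present in the partners stand a C2-N7 bond order of 1.19, a C3-C9 bond order of 2.47 and an N7-N6 bond order of 2.27. C2-C3 has made 28% of its change in bond order, and N6-C9 has made 33% of its change in bond order. The two forming bonds have made 31% of their change in bond order on average, and the blind forecast that the transition state would be central does not hold: this is an early transition state.

The motion across the saddle point can be read from the imaginary mode. C2-C3 makes up 52% of the stretching of the two forming bonds in the imaginary mode, and N6-C9 makes up 48% of the stretching of the two forming bonds in the imaginary mode. The calculation also assigns a synchronicity of 0.91 at the transition state.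

Next comes the distribution of charge. Across the two partners it divides as a net charge of -0.01 e on partner A at the transition state and a net charge of 0.01 e on partner B at the transition state. N6 shows a charge of -0.05 e on N6 at the reactant end of the path and a charge of -0.03 e on N6 at the transition state. Its new neighbour C9 shows a charge of -0.24 e on C9 at the reactant end of the path and a charge of -0.22 e on C9 at the transition state. For the frontier orbitals of the two partners, the gap from the HOMO of partner A to the LUMO of partner B at B3LYP-D3(BJ)/def2-SVP, 7.1 eV, is larger than the gap from the HOMO of partner B to the LUMO of partner A at B3LYP-D3(BJ)/def2-SVP, 5.1 eV.

There remains the question of how high the climb is and what it is made of. The setting, unless another is named: electronic energy with zero-point energy, ωB97M-V/def2-TZVP//B3LYP-D3(BJ)/def2-SVP, the gas phase, with a barrier measured from the separated molecules. Reaching the geometry of the transition state costs each partner energy, and the electronic distortion energy of partner B at B3LYP-D3(BJ)/def2-SVP in the gas phase, 12.0 kcal/mol, is smaller than that of partner A, 30.2 kcal/mol. The 30.2 kcal/mol of electronic energy to distort partner A, the 12.0 kcal/mol of electronic energy to distort partner B and the electronic interaction energy of -27.8 kcal/mol between them add up to the barrier of 14.4 kcal/mol in electronic energy above the separated molecules at B3LYP-D3(BJ)/def2-SVP in the gas phase. The step as a whole comes with a reaction energy of -38.7 kcal/mol in electronic energy with zero-point energy between the separate, relaxed molecules of the two sides at ωB97M-V/def2-TZVP//B3LYP-D3(BJ)/def2-SVP in the gas phase. Last comes a barrier that comes to 23.1 kcal/mol in electronic energy with zero-point energy above the separated molecules at ωB97M-V/def2-TZVP//B3LYP-D3(BJ)/def2-SVP in the gas phase. The blind forecast of 25.0 kcal/mol for the barrier in electronic energy with zero-point energy above the separated molecules at ωB97M-V/def2-TZVP//B3LYP-D3(BJ)/def2-SVP in the gas phase was 1.9 kcal/mol too high, which counts as a hit.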